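Two to keep side by side: `C=C([N:5]=[CH2:2])[NH:11]N>>C=C([NH:5][CH2-:2])[N:11]=[NH2+]` is the first reaction and `C=[C:10]1N[C:12](O)([NH:8][C-:9]=[NH2+])[O:4]1>>[H]/[N:8]=[C:9](\N)[C:10](=C)N[C:12](O)=[O:4]` is the second reaction. How do the barrier of the hydrogen shift between two nitrogens and the barrier of the four-membered ring opening compare, in electronic energy and in free energy?

Start with the first reaction and read the reactant from one end. A terminal methylene is double-bonded to a carbon that carries two nitrogens, so the core is an alkene with two nitrogen substituents on the same carbon. One of these is N5, an imine nitrogen, double-bonded to the methylene carbon C2. The other is N11, which holds the hydrogen H11 and a terminal amino group, and N11 with that amino nitrogen makes a hydrazine unit. That is six heavy atoms, and the drawing shows no formal charge anywhere. The list of changes is short. N11-H11 breaks and N5-H11 forms, so H11 passes from one nitrogen to the other. The two nitrogens share one carbon, which puts the old and the new seat of H11 two bonds apart. C2-N5 drops to a single bond. No bond between heavy atoms forms or breaks, and the alkene stands untouched. What is new at the end is a charge pair. C2 now bears a formal minus charge, N5 is a secondary nitrogen with the former H11 on it, and N11 is double-bonded to the terminal nitrogen, which bears a formal plus charge. So a neutral drawing has turned into one with its two charges at opposite ends of the chain.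

Now the second reaction, which starts from a ring. The reactant holds a four-membered ring made of C10, a ring nitrogen with one hydrogen, C12 and O4. C10 carries a methylene outside the ring, double-bonded to it, so an alkene sits at one corner. C12 is bonded to four atoms that are all heteroatoms: the ring nitrogen, O4, the oxygen of a hydroxyl group and N8. N8 holds one hydrogen and links the ring to C9, and C9 is drawn with a formal minus charge, double-bonded to a terminal nitrogen with a formal plus charge. That makes nine heavy atoms, and here the charge pair stands in the reactant. The bond from C9 to the terminal nitrogen drops to a single bond, and five more bonds are on the list of changes. C9-C10 forms, which joins the side-chain carbon to the alkene carbon of the ring. C10-O4 breaks and C12-N8 breaks, so the ring is gone and the side chain has lost its link to C12. C9-N8 rises to a double bond and C12-O4 rises to a double bond. Those five bonds run around C9, C10, O4, C12 and N8, and at the transition state the reacting atoms form a ring of five atoms. Read as a whole, the N8 and C9 unit moves from C12 over to C10, while O4 moves off C10 and stays on C12. The product is an open chain with no ring at all. N8 keeps its hydrogen and is double-bonded to C9, C9 bears an amino group made from the terminal nitrogen, and C10 keeps its methylene and holds the old ring nitrogen. That nitrogen leads on to C12, which now bears the hydroxyl group and a carbonyl oxygen, O4. No formal charge is left anywhere in the drawing. The hydrogens on the ring nitrogen, on the hydroxyl oxygen and on N8 stay where they are.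

Side by side, the drawings share a few things. Each has a methylene alkene on both sides of the arrow. Each holds seven bonds to hydrogen in the reactant and seven in the product. Each has one charge pair on one side of the arrow: in the product for the hydrogen shift, in the reactant for the ring opening. The differences are plain too. Oxygen appears in the ring opening alone, a ring appears there alone, and the heavy-atom skeleton is rewired there while the shift leaves it connected as it was. Lining up the two lists of changing bonds brings out one contrast among these: one or more of the bonds that form or break in the first reaction end at a hydrogen atom, in the second reaction none does; both start from one molecule and end as one; the two are paired because their electronic barriers lie within 5.0 kcal/mol, their heavy atoms within three, they share no molecule and are not of one class.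

Each barrier is counted from the minimum at the reactant end of the path; all stand at ωB97M-V/def2-TZVP on geometries from B3LYP-D3(BJ)/def2-SVP in the gas phase. Zero-point and thermal terms come from a frequency calculation at B3LYP-D3(BJ)/def2-SVP, at 298.15 K.

For the first reaction, in kcal/mol: 51.2 in electronic energy, 47.4 with zero-point energy, 47.2 as an enthalpy, 47.7 as a free energy (harmonic, 1 atm), 47.7 as a free energy (low modes after Grimme, 1 M). The barrier of the second reaction, kind by kind, in kcal/mol: 51.3 (electronic energy), 49.3 (with zero-point energy), 49.1 (enthalpy), 49.8 (free energy, harmonic, 1 atm), 49.7 (free energy, low modes after Grimme, 1 M).

Moving the standard state from 1 atm to 1 M leaves both free-energy barriers as they are: in each reaction one species goes in and one saddle point comes out. The low modes' treatment after Grimme moves the first reaction's barrier by 0.0 and the second's by -0.1 kcal/mol in the last step, apart from the standard state.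

In electronic energy the two barriers lie within 1.0 kcal/mol of each other; in free energy (low modes after Grimme, 1 M) the second reaction's is the higher by 2.0 kcal/mol. Step by step, the first reaction's barrier less the second's changes by -1.8 with zero-point energy, by 0.0 on the way to enthalpy, by -0.2 on the way to free energy and by +0.1 kcal/mol in the last step: together -1.9 kcal/mol, from -0.1 kcal/mol in electronic energy to -2.0 kcal/mol in free energy (low modes after Grimme, 1 M); a plus raises the first reaction's barrier against the second's. The largest of the four parts is that of zero-point energy; among pairs of this kind (a hydrogen at the changing bonds in one reaction alone; both from one molecule to one) drawn as this one is, computed alike, in which one step leads at all, it is that step in 74 of every 100. Adding zero-point energy moves the first reaction's barrier by -3.8 and the second reaction's by -2.0 kcal/mol: the first reaction's step is the lower by 1.8 kcal/mol.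

N11-H11 sits on the hydrazine unit, on the nitrogen bonded to the alkene carbon that also bears the imine nitrogen. Above 2,500 cm-1 the first reaction has seven modes in the reactant and six at the saddle point, the second seven and seven; in both the first count equals the number of bonds to hydrogen atoms; in the first reaction one bond to hydrogen breaks, N11-H11, and one such mode is missing at the saddle point; in the second reaction none breaks and none is missing. Stretches of bonds to hydrogen against everything else, in both the hydrogen shift and the ring opening: the modes above 2,500 cm-1 move the first reaction's barrier by -5.0 and the second's by +0.1 kcal/mol: the first reaction's part is the lower by 5.1 kcal/mol; all other modes together move the first's by +1.2 and the second's by -2.1 kcal/mol. Our pair has its one moving hydrogen in the shift between the nitrogens: the zero-point step is the lower where a hydrogen is among the atoms whose bonds form or break, as in 79 of 100 pairs of this kind; here every pair of the kind is counted, whichever step leads, and only the two zero-point steps are compared. The modes above 2,500 cm-1 are the stretches of the bonds to hydrogen; in the first reaction the hydrogen whose bond breaks has no such stretch at the saddle point, and that stretch's zero-point energy comes off the barrier; all other modes together take back 3.3 kcal/mol of the 5.1 kcal/mol that the modes above 2,500 cm-1 put between the two zero-point steps.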